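Student: In this ring closure of a ketene with a ketene acetal, which of the new bonds goes when, and how high is the barrier?

Tutor: Look at the drawings to begin with. The ketene is `CS[CH:6]=[C:5]=O`. Its carbon C6 carries a hydrogen and a methylthio group, and C5 is doubly bonded both to C6 and to the oxygen. The other partner is `CO[C:4](OC)=[CH2:3]`. Its carbon C4 carries two methoxy groups, and C3 is a plain methylene end. The product `CO[C:4]1(OC)[C:5](=O)[C@H:6](SC)[CH2:3]1` is a four-membered ring with a ketone in it. To get there, C6-C3 forms and C5-C4 forms. C6-C5 drops to a single bond, and C4-C3 drops to a single bond as well.

What would somebody say who sees only these drawings? The forecaster reasoned that C5 is the one place where the ketene readily accepts electrons, so it expected C5-C4 to change before C6-C3. It thought that negative charge would then spread over the ketene part as an enolate, and that the methoxy groups on C4 could not support positive character at C3. The forecaster concluded that C6-C3 would close only once the other bond is largely made, so that the path would run in two stages through one transition state. The transition state was expected to be central. The forecaster argued that the electron wealth of the acetal should keep the barrier moderate even in this orientation.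

Now walk along the computed path. Two conventions come in front of the numbers: what follows is electronic energy at B3LYP-D3(BJ)/def2-SVP in the gas phase wherever nothing else is named, with each barrier counted from the complex of the two partners, and bond orders are Wiberg bond orders in the IAO basis.

Stop at the top of the profile and look at the two distances between the partners: at 39% of the stretch of the path in which the bonds change the electronic energy at B3LYP-D3(BJ)/def2-SVP in the gas phase is 27.6 kcal/mol above the complex of the two partners, with C6-C3 at 2.55 Å (bond order 0.24), C5-C4 at 1.73 Å (0.61). This summit gives a barrier in electronic energy above the complex of the two partners at B3LYP-D3(BJ)/def2-SVP in the gas phase that comes to 27.6 kcal/mol. A single-point calculation on the same geometries yields a barrier in electronic energy above the complex of the two partners at ωB97M-V/def2-TZVP//B3LYP-D3(BJ)/def2-SVP in the gas phase that comes to 34.3 kcal/mol. On the height of the climb, the blind forecast of 16.0 kcal/mol for the barrier in electronic energy above the complex of the two partners at B3LYP-D3(BJ)/def2-SVP in the gas phase lies 11.6 kcal/mol under the calculated value.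

Where does this summit stand among the bond changes? The blind forecast that the transition state would be central holds: judged by how far the bond changes have come, the transition state is central.

Next, go to the product end of the stretch and look at the same two contacts again, above all the one between C6 and C3: at 98% of the stretch of the path in which the bonds change the electronic energy at B3LYP-D3(BJ)/def2-SVP in the gas phase is 9.5 kcal/mol above the complex of the two partners, with C6-C3 at 1.74 Å (bond order 0.85), C5-C4 at 1.54 Å (0.87).

That leaves your question about the sequence of the two new bonds. As for which of them goes when, the blind forecast that C5-C4 would change before C6-C3 along the path holds: along the path C5-C4 changes before C6-C3.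

Finally, the form of the path as a whole. The forecast that the path would run in two stages does not hold: the path runs in one stage.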